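Which bonds have to be broken and which made in `CC[C:6]1=[C:7](C(F)(F)F)[C@H:4]2CC[C@@H:5]1[C:1]2=[O:3]>>CC[C:6]1=[CH:5]CC[CH:4]=[C:7]1C(F)(F)F.[C-:1]#[O+:3]`?

The step drawn here, read from left to right, is a cheletropic loss of carbon monoxide from a cyclic ketone to a diene.

Two bonds break, C4-C1 and C5-C1, and both belong to the carbonyl carbon C1. No bond forms between atoms that are apart in the reactant. The four other changes lie in bonds drawn on both sides of the arrow: C4-C7, C6-C5, C7-C6 and C1-O3.

How is the ketone built? It is bicyclic, with three bridges between the bridgehead carbons C4 and C5. One bridge is the single atom C1, which carries the carbonyl oxygen O3. A second is a pair of methylene groups. The third is the pair C7 and C6, joined by a double bond, with C7 bonded to C4 and C6 bonded to C5. The molecule holds one six-membered ring and two five-membered rings.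

What sits at the atoms that take part? C4 and C5 each bear one hydrogen and are stereocentres as drawn. C7 bears the trifluoromethyl group and C6 bears the ethyl group, and neither of these two carries a hydrogen. The two methylene groups take no part in any of the listed changes.

What is new in the products? C4-C7 rises to a double bond, C6-C5 rises to a double bond, and C7-C6 drops to a single bond. The carbon ring of the diene is six-membered, and C4 and C5 are now alkene carbons with one hydrogen each. C1 and O3 leave as carbon monoxide, where C1-O3 is drawn as a triple bond, with a formal negative charge on C1 and a formal positive charge on O3.

Counted from the reactant at its lowest located minimum: electronic energies, gas phase, geometries from B3LYP-D3(BJ)/def2-SVP throughout.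

This step's barrier is 34.9 kcal/mol at B3LYP-D3(BJ)/def2-SVP and 38.3 kcal/mol at ωB97M-V/def2-TZVP: it moves by +3.4 kcal/mol.

Of its class 378 steps are computed alike: for them that move has a median of +2.5 kcal/mol, and eight of ten lie between +1.2 kcal/mol and +3.4 kcal/mol: this step lies at the upper edge of that span.

For a next step of this class computed alike: add the class's median to the barrier at B3LYP-D3(BJ)/def2-SVP and allow for 1.3 kcal/mol: so near the sum came to the barrier at ωB97M-V/def2-TZVP in eight of ten or more of these steps.

This step's own sum, 37.4 kcal/mol, misses its barrier at ωB97M-V/def2-TZVP by 0.9 kcal/mol: within the allowance.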